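Let us begin with the drawing itself: `c1(=O)n(c(c(Cc2ccccc2)[c:6](=[O:7])[nH:5]1)CC)COCc1ccccc1.[OH2:2]>>c1c(Cc2c(CC)n(COCc3ccccc3)c([n:5][c:6]2[OH:7])=O)cccc1.[OH2:2]`. You have a six-membered ring with two nitrogens in it. N5 carries H5 and stands between C6 and a second carbonyl carbon. C6 carries O7 as its carbonyl oxygen, and its other ring neighbour bears the benzyl group. The ethyl group stands on the next ring carbon, and the benzyloxymethyl group on the other ring nitrogen. The water brings O2 with H2.

The drawing shows a proton shift from a nitrogen to the oxygen of the carbonyl group beside it, with water carrying the proton.

What has to change? O7-H2 forms and H5-O2 forms, while N5-H5 breaks and H2-O2 breaks. So O2 gives up H2 and takes on H5. C6-O7 turns into a single bond, and C6-N5 gains double-bond character.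

What is open, then? How long are these four bonds at the saddle point? Does each moving hydrogen stand closer to one of its two neighbours? And what do the bonds around C6 look like there?

Begin with the two bonds that break: the computation shows N5-H5 at 1.02 Å at the path's reactant end and an H2-O2 distance of 0.98 Å at the reactant end. Set beside these come an O7-H2 distance of 0.99 Å at the product end of the path and an H5-O2 distance of 0.98 Å at the product end.

And the saddle point? The computed structure shows lengths of 1.20 Å for O7-H2 and 1.22 Å for H5-O2 and 1.28 Å for N5-H5 and 1.23 Å for H2-O2 at the saddle.

Now for the bond orders, where the bond orders are Wiberg values, taken from GFN2-xTB. For the bonds that form, you read an O7-H2 bond order of 0.42 in the transition structure and an H5-O2 bond order of 0.47. For the bonds that break, you read an N5-H5 bond order of 0.40 and an H2-O2 bond order of 0.42. And around C6? The same structure shows a C6-O7 bond order of 1.36 and a C6-N5 bond order of 1.31.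

Only now, how high is this step? For the energies, note that values are gas-phase electronic energy, counted from the complex of both partners. OrbMol v2 (a neural network potential) supplied both geometries and energies. The potential approximates ωB97M-V with def2-TZVPD. Each electronic energy holds a correction from a small network trained on related steps at the potential's target DFT level. The calculation gives the step a 19.6 kcal/mol barrier. Just one starting arrangement and conformer of the partners was followed.

And where does the step finish? It comes with a reaction energy of 8.9 kcal/mol, from the first minimum to the last, the products staying together as one complex. Zero-point energy is not part of the electronic energies, while a hydrogen moves in this step.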